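What is "the barrier" of this step, when one saddle point seems to carry several numbers?

Start from what sits on the reacting atoms in the step as drawn: `CN(C)[Si:1]N(C)C.C[SiH3:5]>>CN(C)[SiH:1](N(C)C)[SiH2:5]C`. Si1 bears two dimethylamino groups and no other substituent. Si5 bears a methyl group and three hydrogens, one of them H5. Si1-Si5 forms, Si1-H5 forms and Si5-H5 breaks.

As drawn, from left to right, this step is an insertion of a silylene into the Si-H bond of a hydrosilane.

The silylene in this step bears a hetero atom on its silicon.

The forecaster reasoned that the nitrogen lone pairs should feed the empty orbital on Si1. From the structures one would expect a silylene less electrophilic than a bare one. The forecaster concluded that the approach to Si5-H5 should therefore cost real energy. The methyl group on Si5 was thought to help that approach slightly. The forecaster reasoned that the same nitrogen donation would be given up in the product. It expected a less exothermic reaction than for an unsubstituted silylene. It expected the step to stay exothermic because two sigma bonds would replace one.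

Now for the height, and one convention comes first: barriers are counted from the separated molecules; unless something else is named they are given in electronic energy, in the gas phase, at ωB97M-V/def2-TZVP//B3LYP-D3(BJ)/def2-SVP. In the calculation the saddle point stands at a barrier of 20.7 kcal/mol in electronic energy above the separated molecules at ωB97M-V/def2-TZVP//B3LYP-D3(BJ)/def2-SVP in the gas phase.

The blind forecast of 12.0 kcal/mol for the barrier in electronic energy above the separated molecules at ωB97M-V/def2-TZVP//B3LYP-D3(BJ)/def2-SVP in the gas phase lies 8.7 kcal/mol under the calculated value.

From this bare figure we can walk up the ladder of energies. Its next rung is a barrier of 20.4 kcal/mol in electronic energy with zero-point energy above the separated molecules at ωB97M-V/def2-TZVP//B3LYP-D3(BJ)/def2-SVP in the gas phase. After it comes a barrier of 20.3 kcal/mol in enthalpy above the separated molecules at ωB97M-V/def2-TZVP//B3LYP-D3(BJ)/def2-SVP in the gas phase.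

The free energy of activation is the free-energy difference between the transition state and the starting point, the quantity that governs the rate of a step.

The following rung is a barrier of 30.3 kcal/mol in free energy (harmonic, 1 atm) above the separated molecules at ωB97M-V/def2-TZVP//B3LYP-D3(BJ)/def2-SVP in the gas phase. Treating the low modes brings us to a barrier of 31.3 kcal/mol in free energy (low modes after Grimme, 1 atm) above the separated molecules at ωB97M-V/def2-TZVP//B3LYP-D3(BJ)/def2-SVP in the gas phase. The standard state is the remaining choice, and here the ladder offers a barrier of 28.4 kcal/mol in free energy (harmonic, 1 M) above the separated molecules at ωB97M-V/def2-TZVP//B3LYP-D3(BJ)/def2-SVP in the gas phase. Its counterpart is a barrier of 29.4 kcal/mol in free energy (low modes after Grimme, 1 M) above the separated molecules at ωB97M-V/def2-TZVP//B3LYP-D3(BJ)/def2-SVP in the gas phase.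

So far every count began at the separated molecules. The partners can also sit together at the reactant end of the path, and that minimum is a second place to start.

From there the climb is a barrier of 24.7 kcal/mol in electronic energy above the complex of the two partners at ωB97M-V/def2-TZVP//B3LYP-D3(BJ)/def2-SVP in the gas phase. Its free-energy version is a barrier of 24.6 kcal/mol in free energy (low modes after Grimme, 1 atm) above the complex of the two partners at ωB97M-V/def2-TZVP//B3LYP-D3(BJ)/def2-SVP in the gas phase.

That leaves where the step leads. The path has a reaction energy of -22.8 kcal/mol in electronic energy between the minima at the two ends of the path at B3LYP-D3(BJ)/def2-SVP in the gas phase. The same path has a reaction energy of -22.8 kcal/mol in electronic energy between the minima at the two ends of the path at ωB97M-V/def2-TZVP//B3LYP-D3(BJ)/def2-SVP in the gas phase. The two sides have a reaction energy of -26.7 kcal/mol in electronic energy between the separate, relaxed molecules of the two sides at ωB97M-V/def2-TZVP//B3LYP-D3(BJ)/def2-SVP in the gas phase.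

The blind forecast of -25.0 kcal/mol for the reaction energy in electronic energy between the separate, relaxed molecules of the two sides at ωB97M-V/def2-TZVP//B3LYP-D3(BJ)/def2-SVP in the gas phase lies 1.7 kcal/mol over the calculated value and counts as a hit.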